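Three aromatic rings make up this molecule, and the middle one, a five-membered imidazole, holds the other two on neighbouring atoms: `CS(=O)(=O)c1cc[c:8](-[c:11]2[cH:1]n[cH:6][n:4]2-[c:5]2[c:3]([F:7])cc(F)c[cH:9]2)[cH:2]c1`. The imidazole nitrogen N4 is bonded to C5 of a phenyl ring with two fluorines, one of them on the carbon opposite C5. The imidazole carbon C11 is bonded to C8 of a second phenyl ring, and that ring has a methylsulfonyl group on the carbon opposite C8. The methylsulfonyl group lies at the far end of its ring, away from the fluorinated ring. The second imidazole nitrogen sits between C6 and C1 and bears only its ring bonds. OrbMol v2 (a neural network potential) yielded the energies and structures.

My interest here is the fluorinated ring and its join to the imidazole, the bond N4-C5. Hold the imidazole still in your mind and let the fluorinated ring swing on that bond. No bond forms or breaks: this is the passage of two joined aromatic rings through one plane. Next to the axis, C11 bears an aryl ring, C6 bears a hydrogen, C3 bears a fluorine and C9 bears a hydrogen.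

The drawing leaves several things open. How far do the two rings stand from one another before the turn begins, and how far at the top of the climb? Which atoms pass each other, and how tight do those contacts get? Does the N4-C5 bond stretch, and does the angle at N4 open? Does the phenyl ring on C11 stay still while its neighbour swings? And what does the passage cost in energy?

Take the shape first. The twist of one ring against the other goes from about 60° in the form it leaves to 1° in the transition state and to about 60° in the form it reaches. In the flat form C11 lines up with C9, and C6 with C3. The torsion C11-N4-C5-C3 is -179° at the saddle point. Where C11 passes C9, C8···H9 closes to 2.24 Å in the transition structure. At the saddle point, where C6 meets C3, H6···F7 is down to 2.04 Å. N4-C5 is 1.42 Å in the form it leaves, 1.43 Å at the transition state and 1.42 Å in the form it reaches. The angle C11-N4-C5 passes from 127° through 129° in the transition structure to 127°. A turn about C8-C11 comes with the motion.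

Now the energies. Counting starts at the starting form, in gas-phase electronic energy. The swing costs a barrier of 8.3 kcal/mol. The barrier belongs to one starting conformer. The end minus the start comes to 0.0 kcal/mol, and the two count as level. The potential was fitted to ωB97M-V with def2-TZVPD. One last note on the route taken. The passage with C11 facing C3 was not computed.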